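Start with the drawn structures. The dipole `C=C[C:4]#[N+:7][O-:5]` carries a vinyl group on C4, which is triply bonded to the positively charged N7, and N7 bears the negatively charged O5. The partner `O=C1[CH:1]=[CH:6]C(=O)C(Br)=C1` is a six-membered ring with two carbonyl groups and two ring double bonds. The bromine sits on one of these double bonds. The other one, C1-C6, carries only hydrogens, and each of its carbons stands next to a carbonyl group. This is the double bond that reacts. The new bonds are C4-C1 and O5-C6, C1-C6 drops to a single bond, C4-N7 drops to a double bond, and the product `C=C[C:4]1=[N:7][O:5][C@@H:6]2C(=O)C(Br)=CC(=O)[C@H:1]12` has a five-membered ring of C4, N7, O5, C6 and C1 fused to the six-membered ring.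

How high would one put the climb from the drawings alone? The forecaster reasoned that the two flanking carbonyl groups make C1-C6 electron-poor and a good partner for both ends of the dipole. It thought that the vinyl group on C4 stabilises the dipole slightly and should add something to the barrier. The bromine was thought to act only by induction from across the ring. For the reaction energy, the forecaster argued that two sigma bonds replace two pi bonds and that the step should release much energy. It reasoned that the lost conjugation of the ring would be offset in part by the bromine-bearing double bond that remains between the carbonyl groups.

Now the numbers, with their convention up front: energies are given in electronic energy at ωB97M-V/def2-TZVP//B3LYP-D3(BJ)/def2-SVP in the gas phase, unless something else is named, and a barrier is counted from the separated molecules. The saddle point of this step stands at a barrier in electronic energy above the separated molecules at ωB97M-V/def2-TZVP//B3LYP-D3(BJ)/def2-SVP in the gas phase that comes to 8.8 kcal/mol. On the height of the climb: the blind forecast of 12.0 kcal/mol for the barrier in electronic energy above the separated molecules at ωB97M-V/def2-TZVP//B3LYP-D3(BJ)/def2-SVP in the gas phase lies 3.2 kcal/mol over the calculated value. The product side comes out with a -42.4 kcal/mol reaction energy in electronic energy between the separate, relaxed molecules of the two sides at ωB97M-V/def2-TZVP//B3LYP-D3(BJ)/def2-SVP in the gas phase. The blind forecast of -32.0 kcal/mol for the reaction energy in electronic energy between the separate, relaxed molecules of the two sides at ωB97M-V/def2-TZVP//B3LYP-D3(BJ)/def2-SVP in the gas phase lies 10.4 kcal/mol over the calculated value.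

That barrier is one reading of one saddle point, and a synthetic chemist quoting it needs to know what belongs to it. As for the level of theory, keeping the structures of the saddle point and of the minima on both sides as B3LYP-D3(BJ)/def2-SVP gave them, the barrier in electronic energy above the separated molecules in the gas phase is 3.9 kcal/mol at B3LYP-D3(BJ)/def2-SVP, 7.9 kcal/mol at M06-2X/6-31G(d), 6.6 kcal/mol at PBE0-D3(BJ)/def2-TZVP, 7.7 kcal/mol at ωB97X-D/def2-SVP and 8.8 kcal/mol at ωB97M-V/def2-TZVP. Against the level of the geometry itself, in electronic energy in the gas phase, the change from B3LYP-D3(BJ)/def2-SVP to M06-2X/6-31G(d)//B3LYP-D3(BJ)/def2-SVP raises the barrier, counted from the separated molecules, by 4.0 kcal/mol. Likewise, in electronic energy in the gas phase, the change from B3LYP-D3(BJ)/def2-SVP to PBE0-D3(BJ)/def2-TZVP//B3LYP-D3(BJ)/def2-SVP raises the barrier, counted from the separated molecules, by 2.8 kcal/mol. For the remaining functional, in electronic energy in the gas phase, the change from B3LYP-D3(BJ)/def2-SVP to ωB97X-D/def2-SVP//B3LYP-D3(BJ)/def2-SVP raises the barrier, counted from the separated molecules, by 3.8 kcal/mol.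

Then the medium. For toluene in the one model, going from the gas phase to a conductor-like polarizable continuum model of toluene at B3LYP-D3(BJ)/def2-SVP, in electronic energy, moves the barrier, counted from the separated molecules, by 1.0 kcal/mol, which counts as about the same. In the other model of the same solvent, going from the gas phase to the SMD (solvation model based on density) continuum model of toluene at B3LYP-D3(BJ)/def2-SVP, in electronic energy, raises the barrier, counted from the separated molecules, by 2.3 kcal/mol. Turning to acetonitrile, going from the gas phase to a conductor-like polarizable continuum model of acetonitrile at B3LYP-D3(BJ)/def2-SVP, in electronic energy, raises the barrier, counted from the separated molecules, by 1.7 kcal/mol. Finally, going from the gas phase to the SMD (solvation model based on density) continuum model of acetonitrile at B3LYP-D3(BJ)/def2-SVP, in electronic energy, raises the barrier, counted from the separated molecules, by 2.1 kcal/mol.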